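How do I read this step, `[H]/N=[C:3](/[NH2:4])[N:1](C)[C:9](=C)N>>C[N:1]=[C:3]=N.C=[C:9](N)[NH2:4]`, and what does its barrier come to in two kinds of calculation?

Start with the bonds: C9-N4 has to form, and N1-C9 and C3-N4 have to break. Sorted by what happens to the bonds, this step stands with steps that start from one molecule, from a public data set, recomputed alike, in which likewise a carbon-nitrogen bond forms, two carbon-nitrogen bonds break and a carbon-nitrogen single bond becomes a double bond. The sorting looks at the changing bonds and at which of them share an atom, at nothing beyond in the molecule; the members hold up to 10 non-hydrogen atoms.

The reactant is a neutral guanidine. C3 carries three nitrogens: the imine nitrogen with its hydrogen by a double bond, and the amino nitrogen N4 and N1 by single bonds. N1 bears a methyl group and links C3 to C9. C9 is a vinyl carbon, with a methylene end on its double bond and an amino group of its own. At the saddle point the reacting atoms N1, C3, N4 and C9 form a ring of four atoms. Two molecules come out of the step. In the first, N1-C3 rises to a double bond: C3 now stands between two double bonds, to N1 and to the imine nitrogen, and N1 keeps its methyl group, which makes this a methyl carbodiimide. The second is a diaminoethene: C9 now bears two amino groups beside its methylene end.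

Electronic energies in the gas phase, barriers from the minimum at the reactant end of the path; both levels on geometries from B3LYP-D3(BJ)/def2-SVP. 66.3 kcal/mol at M06-2X/def2-TZVP, 64.5 kcal/mol at ωB97M-V/def2-TZVP: this step's barrier moves by -1.8 kcal/mol between the two. The class's own record, 162 steps computed alike: a median move of -1.2 kcal/mol, eight of ten from -1.9 kcal/mol to -0.5 kcal/mol: this step lies inside that span. Add the class's median to a barrier at M06-2X/def2-TZVP: in eight of ten or more of these steps the sum lay within 0.7 kcal/mol of the barrier at ωB97M-V/def2-TZVP; on a next step of the class allow for as much. With nothing added this step's barriers at M06-2X/def2-TZVP and at ωB97M-V/def2-TZVP lie 1.8 kcal/mol apart; with the median added the sum reads 65.1 kcal/mol and misses by 0.6 kcal/mol: within the allowance. This step belongs to the 162 steps counted.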